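`c1csc([C:6]#[N+:3][O-:9])c1.FC(F)(F)[CH:5]=[CH2:7]`

The ring in which the bonds change holds five atoms, N3, C6, O9, C7 and C5, and the step as drawn is `c1csc([C:6]#[N+:3][O-:9])c1.FC(F)(F)[CH:5]=[CH2:7]>>FC(F)(F)[C@H:5]1[C:6](c2cccs2)=[N:3][O:9][CH2:7]1`. As drawn, from left to right, this step is a 1,3-dipolar cycloaddition of a nitrile oxide to an alkene. Partner A is `[O-:9][N+:3]#[C:6]c1cccs1`, which bears N3, C6 and O9, and partner B is `[CH2:7]=[CH:5]C(F)(F)F`, which bears C5 and C7. In partner A the chain C6, N3, O9 runs straight through the molecule, so its two ends, C6 and O9, are the atoms that reach for partner B. C6 carries the thiophene ring. In partner B, C5 carries the trifluoromethyl group and C7 is a methylene end. Two bonds must form, C6-C5 and O9-C7, while C6-N3 drops from a triple to a double bond and C5-C7 drops to a single bond. The new ring therefore joins the carbon bearing the thiophene ring to the carbon bearing the trifluoromethyl group. Which of the two new bonds has come further at the saddle point? Which partner gives electrons, and what does it cost to bend each one into shape?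

The saddle point shows C6-C5 at 2.26 Å and O9-C7 at 2.16 Å at the transition state. The closed ring has a C6-C5 distance of 1.52 Å at the product end of the path and an O9-C7 distance of 1.44 Å. To follow how far each bond has come, note that the charges are IAO charges and the bond orders are of Wiberg's kind, in the IAO basis, at B3LYP-D3(BJ)/def2-SVP. The new bonds carry a C6-C5 bond order of 0.28 at the transition state and an O9-C7 bond order of 0.28. C6-C5 has made 29% of its change in bond order, and O9-C7 has made 30% of its change in bond order. At the transition state, O9-C7 and C6-C5 are about equally far along. The other bonds of the ring carry a C6-N3 bond order of 2.05 at the transition state, a C5-C7 bond order of 1.61 and an O9-N3 bond order of 1.40. Where between reactant and product does this point lie? The transition state is early. How many stages does the path have? Along the path the bonds change in one stage.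

Now the flow of electrons. Partner A has given up 0.03 e of charge at the transition state, and partner B has taken up 0.03 e of charge at the transition state. What do the frontier orbitals say? The gap from the HOMO of partner B to the LUMO of partner A at B3LYP-D3(BJ)/def2-SVP, 6.7 eV, is larger than the gap from the HOMO of partner A to the LUMO of partner B at B3LYP-D3(BJ)/def2-SVP, 5.5 eV.

The cost of bending comes next, and it calls for energies: unless something else is named, an energy here is an electronic energy with zero-point energy at ωB97M-V/def2-TZVP on geometries from B3LYP-D3(BJ)/def2-SVP in the gas phase and a barrier is counted from the separated molecules. The electronic distortion energy of partner A at B3LYP-D3(BJ)/def2-SVP in the gas phase, 18.8 kcal/mol, is larger than that of partner B, 7.0 kcal/mol. Against this cost stands an electronic interaction energy of -17.9 kcal/mol between the two distorted partners at the transition state at B3LYP-D3(BJ)/def2-SVP in the gas phase.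

How high is the climb from the separated molecules? In the calculation, the barrier in electronic energy with zero-point energy above the separated molecules in the gas phase, always with the saddle point and the minima on both sides as optimised at B3LYP-D3(BJ)/def2-SVP, comes to 8.6 kcal/mol at B3LYP-D3(BJ)/def2-SVP, 6.7 kcal/mol at B3LYP-D3(BJ)/6-31G(d), 16.3 kcal/mol at M06-2X/def2-TZVP, 9.0 kcal/mol at PBE0-D3(BJ)/def2-SVP and 12.8 kcal/mol at ωB97M-V/def2-TZVP. And where does the step end? The path closes with a -45.6 kcal/mol reaction energy at ωB97M-V/def2-TZVP//B3LYP-D3(BJ)/def2-SVP in the gas phase, in electronic energy with zero-point energy, between the separate, relaxed molecules of the two sides.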